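The case is the step `[CH:8]#[N+:9][S-:4].C[C:2]1=[CH:1]CCCC1=O>>C[C@@:2]12C(=O)CCC[C@@H:1]1[CH:8]=[N:9][S:4]2`. In the ring partner, C2 carries a methyl group and stands next to the ring carbonyl group, while C1 carries one hydrogen and stands next to a ring methylene. In the open partner, C8 carries one hydrogen and is bonded to N9, which bears the formal positive charge; S4, on the far side of N9, bears the formal negative charge. The step drawn here, read from left to right, is a 1,3-dipolar cycloaddition of a nitrile sulfide to an alkene. Two bonds form, C8-C1 and S4-C2. C1-C2 drops to a single bond, and C8-N9 drops from a triple to a double bond. The drawn product holds a five-membered ring with sulfur and nitrogen in it, fused to the six-membered ring of the ketone.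

How high is the barrier of this step? Which kind of energy is being quoted, and from which starting point is it counted? As a convention for this discussion, unless something else is named, an energy here is an electronic energy at ωB97M-V/def2-TZVP on geometries from B3LYP-D3(BJ)/def2-SVP in the gas phase, and a barrier is counted from the separated molecules. On that footing the calculation gives an 8.4 kcal/mol barrier in electronic energy above the separated molecules at ωB97M-V/def2-TZVP//B3LYP-D3(BJ)/def2-SVP in the gas phase.

Zero-point energy is the vibrational energy that a molecule retains even in its lowest vibrational state. Once it is included, the saddle point stands at a 9.6 kcal/mol barrier in electronic energy with zero-point energy above the separated molecules at ωB97M-V/def2-TZVP//B3LYP-D3(BJ)/def2-SVP in the gas phase. Enthalpy comes next, with an 8.8 kcal/mol barrier in enthalpy above the separated molecules at ωB97M-V/def2-TZVP//B3LYP-D3(BJ)/def2-SVP in the gas phase. Free energy brings a 20.7 kcal/mol barrier in free energy (harmonic, 1 atm) above the separated molecules at ωB97M-V/def2-TZVP//B3LYP-D3(BJ)/def2-SVP in the gas phase. The treatment of the low modes is the next term, and it leads to a 21.0 kcal/mol barrier in free energy (low modes after Grimme, 1 atm) above the separated molecules at ωB97M-V/def2-TZVP//B3LYP-D3(BJ)/def2-SVP in the gas phase. The standard state remains, where the harmonic treatment comes to an 18.8 kcal/mol barrier in free energy (harmonic, 1 M) above the separated molecules at ωB97M-V/def2-TZVP//B3LYP-D3(BJ)/def2-SVP in the gas phase and the low-mode treatment to a 19.1 kcal/mol barrier in free energy (low modes after Grimme, 1 M) above the separated molecules at ωB97M-V/def2-TZVP//B3LYP-D3(BJ)/def2-SVP in the gas phase.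

A second count puts the saddle point at a 12.3 kcal/mol barrier in electronic energy above the complex of the two partners at ωB97M-V/def2-TZVP//B3LYP-D3(BJ)/def2-SVP in the gas phase. The free-energy counterpart is a 15.6 kcal/mol barrier in free energy (harmonic, 1 atm) above the complex of the two partners at ωB97M-V/def2-TZVP//B3LYP-D3(BJ)/def2-SVP in the gas phase. How far apart do the two zeros lie? In the geometry calculation, counted from the complex of the two partners the barrier in electronic energy at B3LYP-D3(BJ)/def2-SVP in the gas phase is 5.9 kcal/mol higher than counted from the separated molecules. The depth of the complex is no sharp number here: in a double-zeta basis close partners borrow each other's basis functions, and that lowers both the complex and the transition state by a few kcal/mol against the separated molecules.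

Where does the step lead? The step has a reaction energy in electronic energy between the minima at the two ends of the path at B3LYP-D3(BJ)/def2-SVP in the gas phase that comes to -34.9 kcal/mol. It also has a reaction energy in electronic energy between the minima at the two ends of the path at ωB97M-V/def2-TZVP//B3LYP-D3(BJ)/def2-SVP in the gas phase that comes to -44.1 kcal/mol.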